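Notes to self on this one step. Frontier orbitals come first, for `O=[C:7]=[C:4](F)F.c1csc([C:6]#[CH:5])c1>>O=[C:7]1[C:4](F)(F)[CH:5]=[C:6]1c1cccs1`. Partner A is `O=[C:7]=[C:4](F)F`, which bears C4 and C7, and partner B is `[CH:5]#[C:6]c1cccs1`, which bears C5 and C6. Partner A brings the HOMO of partner A at -6.6 eV at B3LYP-D3(BJ)/def2-SVP and the LUMO of partner A at -2.8 eV at B3LYP-D3(BJ)/def2-SVP. On the other side stand the HOMO of partner B at -6.3 eV at B3LYP-D3(BJ)/def2-SVP and the LUMO of partner B at -1.3 eV at B3LYP-D3(BJ)/def2-SVP. Which filled orbital faces the closer empty one across the pair? The gap from the HOMO of partner B to the LUMO of partner A at B3LYP-D3(BJ)/def2-SVP, 3.5 eV, is smaller than the gap from the HOMO of partner A to the LUMO of partner B at B3LYP-D3(BJ)/def2-SVP, 5.3 eV.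

As drawn, from left to right, this step is a [2+2] cycloaddition of a ketene with an alkyne to a cyclobutenone.

Now the drawing, atom by atom. C4 carries both fluorines and is double-bonded to C7, and C7 also holds the oxygen. C6 carries the thiophene ring, C5 carries one hydrogen, and C6-C5 is the triple bond. The two new bonds are C4-C5 and C7-C6. C4-C7 drops to a single bond, and C6-C5 drops to a double bond. The product `O=C1C(c2cccs2)=CC1(F)F` contains a four-membered ring, with the fluorines and the thiophene ring still on their original carbons.

Open questions, to take in turn. Do the two new bonds grow at one pace, or does one run ahead? Where between the two ends does the transition state lie? Which partner gives electrons? What does bending each partner cost, and how high is the climb?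

Start with geometry. The optimised structure shows 2.69 Å for C4-C5 and 1.93 Å for C7-C6 at the transition state. The finished ring has C4-C5 measuring 1.51 Å at the product end of the path and C7-C6 measuring 1.51 Å.

Bond orders give the second view of the same structure. Charges are IAO charges and bond orders are Wiberg bond orders in the IAO basis, at B3LYP-D3(BJ)/def2-SVP. The new bonds carry a C4-C5 bond order of 0.11 at the transition state and a C7-C6 bond order of 0.36. The other two bonds in play carry a C4-C7 bond order of 1.45 and a C6-C5 bond order of 2.34. On average the two forming bonds stand at 24% of their change in bond order, and this is an early transition state. As for the sequence, along the path C7-C6 changes before C4-C5. The path has a single stage.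

Which way does charge move on the way to that structure? Partner B has given up 0.21 e of charge at the transition state, and partner A has taken up 0.21 e of charge at the transition state. On partner A, the path starts from a charge of 0.33 e on C7 at the reactant end of the path and comes to a charge of 0.26 e on C7 at the transition state. On partner B, it starts from a charge of -0.03 e on C6 at the reactant end of the path and comes to a charge of 0.02 e on C6 at the transition state.

Energies next, and the convention goes down here once: unless something else is named, barriers are counted from the separated molecules and given in free energy (harmonic, 1 M), in the gas phase, at ωB97M-V/def2-TZVP//B3LYP-D3(BJ)/def2-SVP. What does each partner pay to take its shape in the transition state? The electronic distortion energy of partner B at B3LYP-D3(BJ)/def2-SVP in the gas phase, 3.5 kcal/mol, is smaller than that of partner A, 16.4 kcal/mol. Against that bill stands an electronic interaction energy of -14.7 kcal/mol between the two distorted partners at the transition state at B3LYP-D3(BJ)/def2-SVP in the gas phase.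

How high is the climb, then? The calculation gives a barrier of 19.6 kcal/mol at ωB97M-V/def2-TZVP//B3LYP-D3(BJ)/def2-SVP in the gas phase, in free energy (harmonic, 1 M), above the separated molecules. And where does the step end? It closes with a reaction energy of -59.7 kcal/mol at ωB97M-V/def2-TZVP//B3LYP-D3(BJ)/def2-SVP in the gas phase, in free energy (harmonic, 1 M), between the separate, relaxed molecules of the two sides.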